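`CC(C)(C)C1([S@@H+:1][SiH2-:8])CC1>>CC(C)(C)C1([S:1][SiH3:8])CC1`

`COc1cccc(C2([S@@H+:1][SiH2-:8])CC2)c1>>COc1cccc(C2([S:1][SiH3:8])CC2)c1`

Taken from left to right as drawn, each of the two reactions is a shift of a hydrogen from sulfur to silicon in the Lewis adduct of a silylene with a single thiol molecule, the second half of the insertion into the S-H bond, computed in the gas phase.

The single change between the two structures is the group on the cyclopropane ring: a tert-butyl group in the tert-butyl member, and in the 3-methoxyphenyl member a benzene ring with a methoxy group meta to the cyclopropane ring. On the left-hand side of each reaction stands the adduct, in which S1 carries a formal positive charge and three bonds, to a ring carbon, to Si8 and to H1, while Si8 carries a formal negative charge and two hydrogen atoms. On the right-hand side stands the neutral product, with no formal charge on S1 or Si8, and with three hydrogen atoms on Si8. The right-hand side has the Si8-H1 bond, which the left-hand side lacks, and the S1-H1 bond is gone from it; both members share this change. The varied group is bonded to the ring carbon that bears S1, on both sides of each reaction. That ring carbon lies between the group and S1, which places the group's attached atom two bonds from S1 and three bonds from Si8.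

Both reaction energies are defined alike: the difference between the reactant and the product, each at its lowest located minimum, with the left-hand side subtracted; lower means further towards the negative; at 1.0 kcal/mol or less apart, two reaction energies are too close to call; gas phase and electronic energy are common to the four reaction energies; structures are not part of the comparison: reactants and products are those optimised at B3LYP-D3(BJ)/def2-SVP for both levels. At M06-2X/def2-TZVP the reaction energy of the tert-butyl member is -43.9 kcal/mol and that of the 3-methoxyphenyl member -45.5 kcal/mol; the difference comes to 1.6 kcal/mol, and the lower value belongs to the 3-methoxyphenyl member. At ωB97M-V/def2-TZVP the tert-butyl member shows a reaction energy of -43.4 kcal/mol, the 3-methoxyphenyl member one of -45.0 kcal/mol: the 3-methoxyphenyl member is lower in reaction energy by 1.6 kcal/mol. The 3-methoxyphenyl member's reaction energy less the tert-butyl member's equals the energy of an exchange on paper, in which the 3-methoxyphenyl member's reaction runs forwards and the tert-butyl member's backwards. From M06-2X/def2-TZVP to ωB97M-V/def2-TZVP, +0.5 kcal/mol is the shift of the tert-butyl member's reaction energy and +0.5 kcal/mol that of the 3-methoxyphenyl member's; the difference is -1.6 kcal/mol both times: unchanged to the tenth. The count for this class covers 123 pairs built from 117 reactions: the median shift of a reaction energy is 0.6 kcal/mol in size, the median change of a difference 0.1 kcal/mol; eight in ten differences change by 0.3 kcal/mol or less; for the 66 pairs that can be ranked at M06-2X/def2-TZVP, the ranking at ωB97M-V/def2-TZVP is the same in 60, reversed in none and too close to call in 6; this pair was itself counted for the class. On a further pair from this class, carry the difference at M06-2X/def2-TZVP over unchanged; eight times out of ten the difference at ωB97M-V/def2-TZVP lies within 0.3 kcal/mol of that; of the 66 ranked pairs the ranking survives in 60; single reaction energies are shifted at least twice as much, 0.6 kcal/mol against 0.1 kcal/mol in the median; the counts compare one setting with the other and give no verdict on either level. In this pair the difference is the same to the tenth at both settings, within the rule's 0.3 kcal/mol; the ranking is the same both times: the 3-methoxyphenyl member lies lower at M06-2X/def2-TZVP and at ωB97M-V/def2-TZVP.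

How often such an estimate holds was counted on some computed cases of the class; for further cases it may hold less often.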